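How high is the barrier for this ether on its chair path and on its boat path, and how do the two transition states compare?

Let us start with the molecule as drawn, `C/[CH:8]=[CH:3]\[CH2:6][O:1]/[CH:5]=[CH:2]/c1ccccn1`. Read along its chain of six reacting atoms: C8, C3, C6, O1, C5, C2. C8 and C3 share a double bond, and C8 carries a methyl group, drawn cis to C6 across that double bond. C3 is joined to C6, a methylene carbon, and C6 is joined to the ether oxygen O1. On the far side of the oxygen stands C5, double-bonded to C2. C2 carries a pyridine ring, attached through the ring carbon next to nitrogen and drawn trans to O1 across the double bond. Each end of the chain thus has a substituent: the methyl group on C8 and the pyridyl ring on C2.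

These two ends are the atoms that meet. C2-C8 forms and O1-C6 breaks. Around them the rest of the chain reorganises: C5-O1 rises to a double bond, C6-C3 rises to a double bond, C2-C5 drops to a single bond and C3-C8 drops to a single bond. Written out for the boat path, the change is `C/[CH:8]=[CH:3]\[CH2:6][O:1]/[CH:5]=[CH:2]/c1ccccn1>>C[C@H:8]([CH:3]=[CH2:6])[C@H:2](c1ccccn1)[CH:5]=[O:1]`. The product has an aldehyde group at C2 and a vinyl group at C8, with the pyridyl ring and the methyl group still in their places.

Both paths make and break these same bonds, with the reacting atoms in a ring of six. They part in the shape of that ring at the transition state: one path goes by a boat, the other by a chair. The shape shows in the product. The boat leads to `[CH2:6]=[CH:3][C@@H:8](C)[C@@H:2]([CH:5]=[O:1])c1ccccn1` and the chair to `[CH2:6]=[CH:3][C@H:8](C)[C@@H:2]([CH:5]=[O:1])c1ccccn1`, two structures drawn alike at C2 and opposite at C8.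

What would one expect from these structures alone? The forecaster reasoned that a chair would keep the two partial pi systems staggered. It reasoned that a boat would impose eclipsing between the substituted ends. The forecaster thought that the cis methyl group on C8 would be forced pseudo-axial in the chair, and it argued that this would cost a little. The forecaster mistakenly judged that the boat would bring the methyl group and the pyridyl ring toward each other (with these double-bond geometries, each in fact eclipses a hydrogen in a boat), and it judged that this supposed penalty would outweigh that cost. The forecaster expected that the chair transition state would lie below the boat by a clear margin smaller than usual.

What follows is electronic energy at ωB97M-V/def2-TZVP on geometries from B3LYP-D3(BJ)/def2-SVP in the gas phase wherever nothing else is named, with each barrier counted from the reactant at its lowest located minimum. The blind forecast that the chair path would have the lower barrier holds: the barrier in electronic energy above the reactant at its lowest located minimum at ωB97M-V/def2-TZVP//B3LYP-D3(BJ)/def2-SVP in the gas phase on the chair path, 31.9 kcal/mol, is lower than that on the boat path, 37.3 kcal/mol. On the size of the separation, the blind forecast of 3.0 kcal/mol for the gap by which the chair path would lie below the other, both barriers taken in electronic energy above the reactant at its lowest located minimum at ωB97M-V/def2-TZVP//B3LYP-D3(BJ)/def2-SVP in the gas phase, came out 2.4 kcal/mol too small.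

With both barriers in hand, the two paths can be set side by side. In the calculation, the chair path is favoured over the boat path, of the paths computed: the barrier in electronic energy above the reactant at its lowest located minimum at ωB97M-V/def2-TZVP//B3LYP-D3(BJ)/def2-SVP in the gas phase of the chair path lies 5.4 kcal/mol below that of the boat path.

How far has each bond come at the two saddle points? The two bonds to watch are C2-C8 and O1-C6. By bond order is meant the Wiberg bond order in the IAO basis, by charge the IAO charge, at B3LYP-D3(BJ)/def2-SVP. Comparing the two structures, the two paths are about the same in the mean share of their change in bond order that the two forming and breaking bonds have made, the charge on C2, the charge on O1, the charge on C6 and the charge on C8, all at the transition state. The transition state is central in both paths.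

Now look inside each path. O1-C6 is further along than C2-C8 at the boat transition state. Turning to the other path, at the chair transition state, O1-C6 is further along than C2-C8. Next comes the synchronicity of each saddle point. The synchronicity at the chair transition state, 0.59, is larger than that at the boat transition state, 0.52.

Where does each path end up? Both close on the same set of bond changes, with products drawn apart only at C8. The reaction energy in electronic energy between the separate, relaxed molecules of the two sides at ωB97M-V/def2-TZVP//B3LYP-D3(BJ)/def2-SVP in the gas phase on the boat path, -14.0 kcal/mol, and that on the chair path, -14.1 kcal/mol, are about the same.

Finally, for the method that supplied the geometries, the barrier in electronic energy above the reactant at its lowest located minimum at B3LYP-D3(BJ)/def2-SVP in the gas phase on the chair path, 25.6 kcal/mol, is lower than that on the boat path, 30.2 kcal/mol.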